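How high is the barrier of the step `[CH2:8]=[S+:6][O-:1].COC(=O)C[C:5]#[CH:4]>>COC(=O)C[C:5]1=[CH:4][CH2:8][S:6][O:1]1`, and how does that number move with the way it is quoted?

The bonds to be made are C8-C4 and O1-C5. In the same step C8-S6 drops to a single bond and C4-C5 goes from a triple to a double bond. C8 is the methylene end of the sulfine, S6 its centre and O1 its other end. C4 is the alkyne carbon that bears hydrogen, and C5 carries the chain with the ester group. C8, S6, O1, C5 and C4 then form a ring.

The step drawn here, read from left to right, is a 1,3-dipolar cycloaddition of a sulfine (a thiocarbonyl oxide) to an alkyne.

Two things are open. How high does the saddle point lie on the way to these two bonds? And what becomes of that figure when the kind of energy, the level and the medium change?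

The level is ωB97M-V/def2-TZVP//B3LYP-D3(BJ)/def2-SVP in the gas phase, the energies are given in electronic energy and a barrier is counted from the separated molecules, unless something else is named. On that basis the calculation finds a 19.3 kcal/mol barrier above the separated molecules, in electronic energy at ωB97M-V/def2-TZVP//B3LYP-D3(BJ)/def2-SVP in the gas phase.

Take the kinds of energy in turn. With zero-point energy included, the saddle point stands at a 20.6 kcal/mol barrier above the separated molecules, in electronic energy with zero-point energy at ωB97M-V/def2-TZVP//B3LYP-D3(BJ)/def2-SVP in the gas phase. Enthalpy brings a 20.0 kcal/mol barrier above the separated molecules, in enthalpy at ωB97M-V/def2-TZVP//B3LYP-D3(BJ)/def2-SVP in the gas phase. The free energy of activation is the difference in Gibbs free energy, enthalpy minus temperature times entropy, between the saddle point and the separated molecules. Its harmonic form comes to a 32.9 kcal/mol barrier above the separated molecules, in free energy (harmonic, 1 atm) at ωB97M-V/def2-TZVP//B3LYP-D3(BJ)/def2-SVP in the gas phase. With the low modes treated after Grimme, the step has a 33.4 kcal/mol barrier above the separated molecules, in free energy (low modes after Grimme, 1 atm) at ωB97M-V/def2-TZVP//B3LYP-D3(BJ)/def2-SVP in the gas phase. The change of standard state takes the harmonic value to a 31.0 kcal/mol barrier above the separated molecules, in free energy (harmonic, 1 M) at ωB97M-V/def2-TZVP//B3LYP-D3(BJ)/def2-SVP in the gas phase. The value with the Grimme treatment becomes a 31.6 kcal/mol barrier above the separated molecules, in free energy (low modes after Grimme, 1 M) at ωB97M-V/def2-TZVP//B3LYP-D3(BJ)/def2-SVP in the gas phase.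

Now the level of theory. One set of structures, the saddle point and the minima on both sides as optimised at B3LYP-D3(BJ)/def2-SVP, gives a barrier in electronic energy above the separated molecules in the gas phase of 8.8 kcal/mol at B3LYP-D3(BJ)/def2-SVP, 14.9 kcal/mol at B3LYP/6-31G(d), 16.2 kcal/mol at B3LYP-D3(BJ)/def2-TZVP, 12.2 kcal/mol at M06-2X/6-31G(d) and 19.3 kcal/mol at ωB97M-V/def2-TZVP. Taken one by one, with B3LYP-D3(BJ)/def2-SVP as the reference, B3LYP/6-31G(d)//B3LYP-D3(BJ)/def2-SVP gives a barrier, counted from the separated molecules, that is 6.1 kcal/mol higher, in electronic energy in the gas phase. In the same way, with B3LYP-D3(BJ)/def2-SVP as the reference, B3LYP-D3(BJ)/def2-TZVP//B3LYP-D3(BJ)/def2-SVP gives a barrier, counted from the separated molecules, that is 7.4 kcal/mol higher, in electronic energy in the gas phase. Likewise, with B3LYP-D3(BJ)/def2-SVP as the reference, M06-2X/6-31G(d)//B3LYP-D3(BJ)/def2-SVP gives a barrier, counted from the separated molecules, that is 3.4 kcal/mol higher, in electronic energy in the gas phase.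

Last comes the medium. For the first solvent, the barrier, counted from the separated molecules, rises by 1.7 kcal/mol on the way from the gas phase into a conductor-like polarizable continuum model of toluene, at B3LYP-D3(BJ)/def2-SVP, in electronic energy. Next, the barrier, counted from the separated molecules, moves by 0.6 kcal/mol on the way from the gas phase into the SMD (solvation model based on density) continuum model of toluene, at B3LYP-D3(BJ)/def2-SVP, in electronic energy: the two values count as about the same. For the second solvent, the barrier, counted from the separated molecules, rises by 3.0 kcal/mol on the way from the gas phase into a conductor-like polarizable continuum model of acetonitrile, at B3LYP-D3(BJ)/def2-SVP, in electronic energy. Then, the barrier, counted from the separated molecules, rises by 1.8 kcal/mol on the way from the gas phase into the SMD (solvation model based on density) continuum model of acetonitrile, at B3LYP-D3(BJ)/def2-SVP, in electronic energy.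

Where does the step lead? It ends in the five-membered ring of `COC(=O)CC1=CCSO1`. The step shows a reaction energy of -46.5 kcal/mol between the minima at the two ends of the path, in electronic energy at ωB97M-V/def2-TZVP//B3LYP-D3(BJ)/def2-SVP in the gas phase. The step also shows a reaction energy of -55.9 kcal/mol between the minima at the two ends of the path, in electronic energy at B3LYP-D3(BJ)/def2-SVP in the gas phase.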